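Question: which bonds have to be made and broken in `O[C:6](O)=[O:2].C[C:5](N)=[CH2:8]>>C[C@:5]1(N)[O:2][C:6](O)(O)[CH2:8]1`, and what barrier does the step have?

The steps classed with this one are steps that start from two molecules, taken from a public data set and computed anew; they share one pattern of bonds with it: a carbon-carbon bond forms, a carbon-oxygen bond forms, a carbon-carbon double bond becomes a single bond and a carbon-oxygen double bond becomes a single bond. For the class it counts which bonds change and which of them share an atom, nothing else in the molecules; no member has more than 10 non-hydrogen atoms.

Two bonds form: C8-C6, between the methylene end of the alkene and the carbon of the carbonyl group, and C5-O2, between the substituted alkene carbon and the carbonyl oxygen. No bond breaks outright; C5-C8 drops to a single bond and C6-O2 drops to a single bond. The molecule holding C6 and O2 is carbonic acid, whose C6 carries two hydroxy groups besides the doubly bonded O2. The molecule holding C5 and C8 is an enamine, propene with an amino group on its middle carbon: C5 carries that amino group and a methyl group, and C8 is the methylene end with two hydrogens. At the saddle point the reacting atoms form a ring of four atoms. The product is an oxetane, with a new four-membered ring of C5, O2, C6 and C8. In it C5 bears the methyl group, the amino group, O2 and C8, and is a stereocentre drawn with one configuration; C6 bears two hydroxy groups, O2 and C8.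

Both barriers are electronic energies in the gas phase, counted from the separated molecules, on geometries from B3LYP-D3(BJ)/def2-SVP. This step's barrier reads 32.1 kcal/mol at M06-2X/def2-TZVP and 30.4 kcal/mol at ωB97M-V/def2-TZVP, a move by -1.7 kcal/mol. Eight of ten of the 193 steps of its class computed alike show a move between -2.3 kcal/mol and -0.9 kcal/mol, with a median of -1.5 kcal/mol: this step lies inside that span. The barrier at ωB97M-V/def2-TZVP of a next step computed alike is estimated by its barrier at M06-2X/def2-TZVP with the class's median added, give or take 0.8 kcal/mol: of the steps counted, eight of ten or more bear that out. With nothing added this step's barriers at M06-2X/def2-TZVP and at ωB97M-V/def2-TZVP lie 1.7 kcal/mol apart; with the median added the sum reads 30.6 kcal/mol and misses by 0.2 kcal/mol: within the allowance. This step is itself among the 193 steps counted.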